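`[CH:6]#[N+:9][CH2-:4].c1ccc(CC[C:7]#[CH:3])cc1>>c1ccc(CC[C:7]2=[CH:3][CH2:4][N:9]=[CH:6]2)cc1`

`[CH:6]#[N+:9][CH2-:4].FC(F)(F)OC[C:7]#[CH:3]>>FC(F)(F)OC[C:7]1=[CH:3][CH2:4][N:9]=[CH:6]1`

Read from left to right, both reactions drawn here are of one class: each is a 1,3-dipolar cycloaddition of a nitrile ylide to an alkyne.

Same in both: the nitrile ylide and the bond-making at the alkyne. The ylide is a three-atom chain: C6, a carbon with one hydrogen, is triple-bonded to the positively charged N9, and N9 is bonded to C4, a methylene carbon with the formal negative charge. The alkyne is terminal: C3 carries a hydrogen, and C7 carries the side chain. Two bonds form, C6-C7 and C4-C3, and no bond breaks as drawn. C7-C3 drops from a triple to a double bond.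

The first atom of the side chain is a methylene carbon on C7, the same in both. The changed group stands on that methylene, one atom away from C7: a benzyl group in the benzyl member, and a trifluoromethoxy group, attached through its oxygen, in the trifluoromethoxy member. Each product has a five-membered ring made of C7, C3, C4, N9 and C6, in that order. The ring holds a carbon-nitrogen double bond and a carbon-carbon double bond, C4 is its methylene, and the side chain stays on C7.

The barriers are given at B3LYP-D3(BJ)/def2-SVP, in the gas phase, all of them; no lower barrier is named where the two lie within 1.0 kcal/mol; the geometries come from B3LYP-D3(BJ)/def2-SVP for both kinds of energy, the harmonic frequencies from the same level; the zero of both barriers is the separated molecules; zero-point-corrected means that the zero-point energy of the harmonic vibrations is added to the electronic energy.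

For the benzyl member the barrier in electronic energy is 5.4 kcal/mol, for the trifluoromethoxy member it is 2.9 kcal/mol; the gap is 2.5 kcal/mol, and the lower barrier is the trifluoromethoxy member's.

The benzyl member comes to a barrier of 6.7 kcal/mol in the zero-point-corrected energy, the trifluoromethoxy member to one of 4.0 kcal/mol: the two lie 2.7 kcal/mol apart, and the trifluoromethoxy member has the lower barrier.

The change from electronic energy to the zero-point-corrected energy moves the benzyl member's barrier by +1.3 kcal/mol and the trifluoromethoxy member's by +1.1 kcal/mol; the trifluoromethoxy member's barrier less the benzyl member's makes a gap of -2.5 kcal/mol before the change and of -2.7 kcal/mol after, a move of 0.2 kcal/mol.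

Among 136 counted pairs that 153 reactions of the class form, a gap moves by 0.2 kcal/mol in the median where a barrier moves by 0.9 kcal/mol (sizes alone), and by 0.4 kcal/mol or less in eight pairs of ten; among the 99 pairs with a called gap in electronic energy the order is the same in the zero-point-corrected energy for 94, the other way round for none and too close to call for 5; this pair is among those counted.

When a further pair of the class is taken up, the estimate of the gap in the zero-point-corrected energy is the gap in electronic energy, to within 0.4 kcal/mol in eight cases of ten; the barriers themselves move at least twice as far: 0.9 kcal/mol in the median against 0.2 kcal/mol; these numbers are on the change of the kind of energy alone, not on how true the harmonic treatment is.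

This pair's gap moves by 0.2 kcal/mol, within the allowance of 0.4 kcal/mol; the order of the two holds, with the trifluoromethoxy member the lower in electronic energy as in the zero-point-corrected energy.

How often such an estimate holds was counted on some computed cases of the class; for further cases it may hold less often.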